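Which bonds, named by their atom labels, have to be made and broken in `C[C:7](=[O:9])[C:4](C(F)(F)F)=[C:3]=[O:6].[CH:10]#[CH:1]>>C[c:7]1[o:9][cH:10][cH:1][c:3](=[O:6])[c:4]1C(F)(F)F`?

As drawn, from left to right, this step is a [4+2] cycloaddition of an alpha-oxoketene with an alkyne to a 4H-pyran-4-one.

Two bonds form, O9-C10 and C3-C1, each joining an atom of one reactant to an atom of the other. No pair of atoms bonded on the left comes apart on the right.

What becomes of the multiple bonds? C7-O9 drops to a single bond, and C7-C4 rises to a double bond. C4-C3 drops to a single bond. C10-C1 drops to a double bond.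

What are the two molecules on the left? The alpha-oxoketene `C[C:7](=[O:9])[C:4](=[C:3]=[O:6])C(F)(F)F` has C3 doubly bonded to both C4 and O6, and C4 is joined to C7, the carbonyl carbon of an acetyl group whose oxygen is O9. The alkyne `[CH:10]#[CH:1]` is a chain of two carbons, C10 triply bonded to C1.

And on the right? The product `C[c:7]1[o:9][cH:10][cH:1][c:3](=[O:6])[c:4]1C(F)(F)F` is a six-membered ring of five carbons and one oxygen. Its ring atoms run O9, C10, C1, C3, C4, C7, and O6 stands outside the ring as a carbonyl oxygen on C3.

What sits at the reacting atoms? C10 and C1 each carry one hydrogen, C4 a trifluoromethyl group, and C7 a methyl group.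

The geometries come from B3LYP-D3(BJ)/def2-SVP and stay the same at both levels; electronic energies in the gas phase are used throughout; reaction energies are differences between the separate, relaxed molecules of the two sides. At B3LYP-D3(BJ)/def2-SVP this step's reaction energy is -63.4 kcal/mol; at ωB97M-V/def2-TZVP it is -56.4 kcal/mol: a shift of +7.0 kcal/mol. Among the 277 steps counted for this class, the shift has its median at +6.0 kcal/mol; +4.5 kcal/mol to +7.2 kcal/mol holds eight of ten; among those counted, this step lies inside that span. As to a further step of the class, the estimate of the reaction energy at ωB97M-V/def2-TZVP is the value at B3LYP-D3(BJ)/def2-SVP plus 6.0 kcal/mol, allowing 1.5 kcal/mol, as far as that span reaches from the median; what the margin covers is the shift's spread among the counted steps, not the error of either level. This step by the rule: -63.4 kcal/mol plus 6.0 kcal/mol comes to -57.4 kcal/mol, against -56.4 kcal/mol at ωB97M-V/def2-TZVP; 1.0 kcal/mol apart, inside the margin.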